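`C[N+:8]([C-:4](c1cccc([N+](=O)[O-])c1)[CH:2]=[CH2:6])=[CH2:9]>>C[N:8]1[C:4](c2cccc([N+](=O)[O-])c2)=[CH:2][CH2:6][CH2:9]1`

`C[Si](C)(C)[C-:4]([CH:2]=[CH2:6])[N+:8](C)=[CH2:9]>>C[Si](C)(C)[C:4]1=[CH:2][CH2:6][CH2:9][N:8]1C`

As drawn, from left to right, either reaction is a 1,5-electrocyclisation of a C-vinyl azomethine ylide.

Both reactions start from the same open chain of five atoms: a methylene carbon C9 double-bonded to N8, N8 bonded to C4, C4 bonded to C2, and C2 double-bonded to the end carbon C6. N8 also carries a methyl group and the formal plus charge, while C4 carries the formal minus charge. C2 and C6 make up the vinyl group on C4. In the 3-nitrophenyl member and the trimethylsilyl member alike, the two ends of the chain join and the C9-C6 bond forms. No two atoms come apart. C2-C6 drops to a single bond, N8-C9 drops to a single bond, and C4-C2 rises to a double bond. The formal charges are gone in the drawn product.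

The one changed group sits on C4, the middle atom of the chain, two bonds from each of the joining carbons. C4 gets no new partner, but its bond to C2 changes. In the 3-nitrophenyl member, C4 holds a benzene ring through one ring carbon, with a nitro group at the meta position. In the trimethylsilyl member, C4 holds a silicon atom bearing three methyl groups.

Each product is a neutral five-membered ring of N8, C4, C2, C6 and C9, with the methyl group on N8 and the changed group on C4.

One set of geometries, from B3LYP-D3(BJ)/def2-SVP, serves both levels; two barriers that lie 1.0 kcal/mol or less apart count as too close to call; a barrier means, for both members, the height above the reactant at its lowest located minimum; the numbers compared are electronic energies in the gas phase.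

The 3-nitrophenyl member's barrier stands at 11.5 kcal/mol and the trimethylsilyl member's at 9.2 kcal/mol at B3LYP-D3(BJ)/def2-SVP: the two lie 2.3 kcal/mol apart, and the trimethylsilyl member has the lower barrier.

At ωB97M-V/def2-TZVP the calculation gives 9.9 kcal/mol for the 3-nitrophenyl member and 8.5 kcal/mol for the trimethylsilyl member: the two lie 1.4 kcal/mol apart, and the trimethylsilyl member has the lower barrier.

From B3LYP-D3(BJ)/def2-SVP to ωB97M-V/def2-TZVP the 3-nitrophenyl member's barrier moves by -1.6 kcal/mol and the trimethylsilyl member's by -0.7 kcal/mol; taken as the trimethylsilyl member's barrier less the 3-nitrophenyl member's, the gap is -2.3 kcal/mol at B3LYP-D3(BJ)/def2-SVP and -1.4 kcal/mol at ωB97M-V/def2-TZVP, a move of 0.9 kcal/mol.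

For the 123 pairs counted in this class, which 79 reactions make up, 0.8 kcal/mol is the median size of a barrier's move and 0.3 kcal/mol that of a gap's; eight of ten gaps move by 1.1 kcal/mol or less; 61 of the pairs have a gap that is called at B3LYP-D3(BJ)/def2-SVP: at ωB97M-V/def2-TZVP the order is kept in 50 of these, turned round in none and too close to call in 11; this pair is among those counted.

If a further pair of this class is in question, the gap at ωB97M-V/def2-TZVP is estimated as the gap at B3LYP-D3(BJ)/def2-SVP, plus or minus 1.1 kcal/mol in eight cases of ten; a barrier by itself moves by 0.8 kcal/mol in the median, at least twice as far as a gap (0.3 kcal/mol); these numbers are on the change of level alone, not on how true either level is.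

The gap of this pair moves by 0.9 kcal/mol, which lies within the 1.1 kcal/mol that covers eight cases of ten; the order of the two holds, with the trimethylsilyl member the lower at B3LYP-D3(BJ)/def2-SVP as at ωB97M-V/def2-TZVP.

How often such an estimate holds was counted on some computed cases of the class; for further cases it may hold less often.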